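`[CH:1]#[N+:7][O-:6].C[C:5](C)=[CH2:3]>>C[C:5]1(C)[O:6][N:7]=[CH:1][CH2:3]1`

`Fc1ccccc1[C:1]#[N+:7][O-:6].C[C:5](C)=[CH2:3]>>C[C:5]1(C)[O:6][N:7]=[C:1](c2ccccc2F)[CH2:3]1`

The two reactions drawn here belong to one class: read from left to right, each is a 1,3-dipolar cycloaddition of a nitrile oxide to an alkene.

Both the hydrogen member and the 2-fluorophenyl member use the same alkene and the same three-atom chain. The alkene has its double bond between C3, a bare methylene end, and C5, which carries two methyl groups. The other partner is a nitrile oxide: C1 is triple-bonded to N7, N7 bears the formal plus charge, and O6, attached to N7, bears the formal minus charge. In both reactions two bonds form, C1-C3 and O6-C5, and the drawing shows no bond breaking outright. C3-C5 drops to a single bond, and C1-N7 ends up as a double bond. The one thing changed is the group on C1. In the hydrogen member that group is a plain hydrogen atom. In the 2-fluorophenyl member it is a benzene ring joined to C1 through one ring carbon, with fluorine on the ring carbon next door. Either way the group sits directly on a reacting atom, the one where the C1-C3 bond forms. The products are isoxazolines, each a ring of five atoms running O6, N7, C1, C3, C5, with the two methyl groups on C5 and the changed group still on C1.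

At 1.0 kcal/mol or less a gap counts as too close to call; every barrier below is an electronic energy at B3LYP-D3(BJ)/def2-SVP; the zero of both barriers is the separated molecules; each structure is the one optimised in the gas phase, with the solvent model added by a single-point calculation. In the gas phase the barrier is 9.6 kcal/mol for the hydrogen member and 8.6 kcal/mol for the 2-fluorophenyl member; with 1.0 kcal/mol between the two, the barriers are too close to call. In a conductor-like polarizable continuum model of toluene one finds a barrier of 10.5 kcal/mol for the hydrogen member and of 9.3 kcal/mol for the 2-fluorophenyl member: the two lie 1.2 kcal/mol apart, and the 2-fluorophenyl member has the lower barrier. Going from the gas phase to the conductor-like model of toluene, the barrier of the hydrogen member moves by +0.9 kcal/mol, that of the 2-fluorophenyl member by +0.7 kcal/mol; the 2-fluorophenyl member's barrier less the hydrogen member's makes a gap of -1.0 kcal/mol before the change and of -1.2 kcal/mol after, a move of 0.2 kcal/mol. Over 781 counted pairs, made of 884 reactions of this class, by size, the median move is 0.9 kcal/mol for a barrier and 0.2 kcal/mol for a gap, and eight gaps of ten move by 0.4 kcal/mol or less; where the gap is called in the gas phase, in 445 pairs, the order holds in the conductor-like model of toluene in 420, turns in none and is too close to call in 25; the count takes in this pair too. With a further pair of the class in view, the gap in the gas phase stands for the gap in the conductor-like model of toluene, give or take 0.4 kcal/mol in eight cases of ten; the barriers themselves move at least twice as far: 0.9 kcal/mol in the median against 0.2 kcal/mol; these numbers are on the change of medium alone, not on how true the continuum model is. This pair's gap moves by 0.2 kcal/mol, within the allowance of 0.4 kcal/mol; in the gas phase the two are too close to call; in the conductor-like model of toluene the 2-fluorophenyl member has the lower barrier.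

How often such an estimate holds was counted on some computed cases of the class; for further cases it may hold less often.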